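`C[C:2](C)=[CH:9][CH2:7][O:6][S@:3](=O)c1cccc(F)c1`

Which of the bonds C2-S3 and C7-O6 is made and which is broken in `C[C:2](C)=[CH:9][CH2:7][O:6][S@:3](=O)c1cccc(F)c1>>C[C:2](C)([CH:9]=[CH2:7])[S:3](=O)(c1cccc(F)c1)=[O:6]`? C2-S3 forms and C7-O6 breaks. As drawn, from left to right, this step is a [2,3] rearrangement of an allyl sulfinate to an allyl sulfone.

What stands at the reacting atoms of the reactant? Sulfur S3 has a marked configuration and carries O6, a second oxygen on a double bond, and a benzene ring with fluorine meta to S3. O6 is joined to the methylene carbon C7, and C7 to C9, which bears one hydrogen. C9 is joined by a double bond to C2, the end of the allyl chain, and C2 carries two methyl groups.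

What becomes of the bonds in between? C2-C9 drops to a single bond, C9-C7 rises to a double bond, and O6-S3 rises to a double bond.

What does the product have at these atoms? The chain is attached to sulfur through C2, where it was attached to oxygen through C7. C2 bears S3, C9 and the two methyl groups, and no hydrogen. C9 and C7 make up a vinyl group with C7 as its methylene end. S3 bears two oxygens on double bonds, and the configuration marked in the reactant has no counterpart in the product.

What shape do the reacting atoms take on the way? At the saddle point S3, O6, C7, C9 and C2 form a ring of five atoms.

Every barrier is taken from the reactant at its lowest located minimum; one level serves throughout, B3LYP-D3(BJ)/def2-SVP, and the energies are electronic; every structure stays as optimised in the gas phase; a solvent model changes the energy alone. For this step a barrier of 35.7 kcal/mol in the gas phase stands beside one of 30.9 kcal/mol in a conductor-like polarizable continuum model of acetonitrile; the shift with the change of medium is -4.8 kcal/mol. In the class as counted, 98 steps, the median shift of the barrier is -3.2 kcal/mol; eight of ten lie between -4.6 kcal/mol and -2.5 kcal/mol; this step is one of the counted; it lies below that span. When a further step of the class is taken up, the barrier in the conductor-like model of acetonitrile is estimated as the one in the gas phase less 3.2 kcal/mol, in most cases within 1.4 kcal/mol (so far does the span reach from its median); the margin takes up the spread of the shift: how near a continuum model comes to a real solvent is another matter. With this step's own numbers the rule reads 35.7 kcal/mol less 3.2 kcal/mol, or 32.5 kcal/mol; the calculation in the conductor-like model of acetonitrile gives 30.9 kcal/mol; the gap, 1.6 kcal/mol, lies outside the margin; had nothing been taken off, 4.8 kcal/mol would lie between the two.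

How often such an estimate holds was counted on some computed cases of the class; for further cases it may hold less often.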